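Notes to self on the fluorodiene case. On seeing `F[C:8]([CH:2]=[CH2:9])=[CH2:7].CO/[CH:6]=[CH:4]/C#N>>CO[C@@H:6]1[CH2:9][CH:2]=[C:8](F)[CH2:7][C@H:4]1C#N`, the forecaster thought of a cycloaddition in which both new bonds would be partly made at one saddle point. What the drawings show is plain enough. C9-C6 forms and C7-C4 forms, which closes a six-membered carbocycle in the product. C2-C8 rises to a double bond. C9-C2, C8-C7 and C6-C4 each drop to a single bond. The fluorine stands on C8, the methoxy group on C6 and the cyano group on C4. The approach treated is the exo one.

For the barrier, the forecaster reasoned that the cyano group on C4 pulls electron density while the methoxy group on C6 should push it back. It reasoned that this would blunt the electrophilicity of the double bond, so the barrier should rise above that of the simplest parent case. The forecaster judged the fluorine on C8 to be a weak donor and a strong inductive acceptor, so it expected hardly any help from that side. For the lengths, the forecaster reasoned that negative charge building at C4 would spread into the cyano group, so C7-C4 could stay the longer of the two. C9-C6 was expected to be somewhat more advanced. The forecaster pictured both bonds as still long and the four-carbon unit as only partly bent toward the product ring, so it guessed a central transition state.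

Now the calculation. Names to keep straight: partner A is `[CH2:9]=[CH:2][C:8](=[CH2:7])F`, which bears C2, C7, C8 and C9, and partner B is `CO/[CH:6]=[CH:4]/C#N`, which bears C4 and C6. About the course of the reaction, the path has a single stage, and the reacting atoms make a ring of six at the saddle point, which carries a single imaginary frequency of 556i cm-1.

Geometry comes next. The optimised saddle point has a C9-C6 distance of 2.10 Å at the transition state. The forecast of 2.18 Å for C9-C6 came out 0.08 Å too long, which counts as a hit. The other new bond shows a C7-C4 distance of 2.29 Å. For this second contact, the forecast of 2.32 Å for C7-C4 came out 0.03 Å too long, which counts as a hit.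

Before any energy, the convention: unless something else is named, an energy here is a free energy (harmonic, 1 M) at ωB97M-V/def2-TZVP on geometries from B3LYP-D3(BJ)/def2-SVP in the gas phase, and a barrier is counted from the separated molecules. It helps to see how the number moves with the method: with the saddle point and the minima on both sides kept as optimised at B3LYP-D3(BJ)/def2-SVP, the barrier in free energy (harmonic, 1 M) above the separated molecules in the gas phase comes to 33.8 kcal/mol at B3LYP-D3(BJ)/def2-SVP, 33.1 kcal/mol at B3LYP-D3(BJ)/6-31G(d), 39.3 kcal/mol at ωB97X-D/6-311+G(d,p), 37.4 kcal/mol at ωB97X-D/def2-SVP and 40.2 kcal/mol at ωB97M-V/def2-TZVP. The reference value to remember is a 40.2 kcal/mol barrier in free energy (harmonic, 1 M) above the separated molecules at ωB97M-V/def2-TZVP//B3LYP-D3(BJ)/def2-SVP in the gas phase. The blind forecast of 28.0 kcal/mol for the barrier in free energy (harmonic, 1 M) above the separated molecules at ωB97M-V/def2-TZVP//B3LYP-D3(BJ)/def2-SVP in the gas phase came out 12.2 kcal/mol too low.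

For later, the split of the electronic barrier: the 24.3 kcal/mol of electronic energy to distort partner A, the 15.3 kcal/mol of electronic energy to distort partner B and the electronic interaction energy of -18.6 kcal/mol between them add up to the barrier of 21.0 kcal/mol in electronic energy above the separated molecules at B3LYP-D3(BJ)/def2-SVP in the gas phase. The product side closes with a reaction energy in free energy (harmonic, 1 M) between the separate, relaxed molecules of the two sides at ωB97M-V/def2-TZVP//B3LYP-D3(BJ)/def2-SVP in the gas phase that comes to -24.4 kcal/mol.

Last, how far the bonds have come. A definition is needed here: by bond order is meant the Wiberg bond order in the IAO basis, by charge the IAO charge, at B3LYP-D3(BJ)/def2-SVP. At the saddle point, C9-C6 stands at 44% of its change in bond order at the transition state, and C7-C4 stands at 37% of its change in bond order. On average the two forming bonds stand at 41% of their change in bond order. As to where the saddle point sits along the path, the blind forecast that the transition state would be central holds: the transition state is central.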